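As drawn, `C[C:9]([NH2:7])=O` brings the carbonyl carbon C9 with its nitrogen N7, and `N/[CH:8]=[N:4]\O` brings a double bond between C8 and N4, with a hydroxyl group on N4 and an amino group on C8. In the other member the partner is `C/[CH:8]=[N:4]\O`, with a methyl group on C8 in that place. Nothing else differs between the two reactions. The amino member runs as `C[C:9](=O)[NH2:7].N/[CH:8]=[N:4]\O>>C[C:9](=O)[N:4](O)[CH:8](N)[NH2:7]`. In both members C9-N4 forms, N7-C8 forms, C9-N7 breaks and C8-N4 drops to a single bond, and the reacting atoms form a ring of four atoms at the transition state. The varied group sits directly on C8, an atom that gains a bond in the step.

The forecaster expected the amino group to make C8 a poorer target for N7. Forming the new bond at C8 would also destroy the conjugation of the amino lone pair with the double bond. The amino group should help the attack of N4 on C9 only mildly. The forecaster reasoned that the methyl group would leave C8 a normal imine carbon. The forecaster judged the bond to C8 to be the more demanding event. It concluded that the methyl member should have the lower barrier, and it guessed the size of the gap.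

Barriers are counted from the complex of the two partners; unless something else is named they are given in electronic energy, in the gas phase, at ωB97M-V/def2-TZVP//B3LYP-D3(BJ)/def2-SVP. On the order of the two members, the blind forecast that the methyl member would have the lower barrier does not hold: the barrier in electronic energy above the complex of the two partners at ωB97M-V/def2-TZVP//B3LYP-D3(BJ)/def2-SVP in the gas phase for the amino member, 52.0 kcal/mol, is lower than that for the methyl member, 56.5 kcal/mol. The blind forecast of 4.0 kcal/mol for the gap by which the methyl member would lie below the other, both barriers taken in electronic energy above the complex of the two partners at ωB97M-V/def2-TZVP//B3LYP-D3(BJ)/def2-SVP in the gas phase, came out 8.5 kcal/mol too large. In the calculation, the barrier in electronic energy above the complex of the two partners at ωB97M-V/def2-TZVP//B3LYP-D3(BJ)/def2-SVP in the gas phase of the amino member lies 4.5 kcal/mol below that of the methyl member.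

Each member's transition state can now be read bond by bond. The question goes to N7-C8, the bond that forms at the carbon carrying the varied group. N7-C8 at the transition state of the methyl member, 1.93 Å, is longer than that bond at the transition state of the amino member, 1.86 Å. The other new bond, C9-N4, forms at N4, the direct neighbour of C8. C9-N4 at the transition state of the amino member, 1.60 Å, is shorter than that bond at the transition state of the methyl member, 1.73 Å. C9-N7 is the one bond that breaks. C9-N7 at the transition state of the methyl member, 1.59 Å, is shorter than that bond at the transition state of the amino member, 1.63 Å.

For how far each bond has come, bond orders are Wiberg bond orders in the IAO basis, at B3LYP-D3(BJ)/def2-SVP. Inside the amino member, C9-N4 at the transition state of the amino member, 1.60 Å, and C9-N7, 1.63 Å, are about the same. There, C9-N4 is further along than C9-N7 at the transition state of the amino member. In the methyl member, C9-N7 at the transition state of the methyl member, 1.59 Å, is shorter than C9-N4, 1.73 Å. Over the bonds as a set, the mean share of their change in bond order that the three forming and breaking bonds have made at the transition state of the amino member, 52%, is larger than that at the transition state of the methyl member, 45%. On how evenly the bonds change, the synchronicity at the transition state of the methyl member, 0.94, and that at the transition state of the amino member, 0.91, are about the same, and the transition state is central in both members.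

Where the step ends, the reaction energy in electronic energy between the minima at the two ends of the path at ωB97M-V/def2-TZVP//B3LYP-D3(BJ)/def2-SVP in the gas phase for the amino member, 10.7 kcal/mol, is higher than that for the methyl member, 2.7 kcal/mol.

Does the N7-C8 distance at the transition state go along with the barrier here?

In this pair the lower barrier in electronic energy above the complex of the two partners at ωB97M-V/def2-TZVP//B3LYP-D3(BJ)/def2-SVP in the gas phase goes with the shorter N7-C8 distance at the transition state.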